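What does "the barrier" of the step `c1(c(=O)[nH]c(n(COCCO)[c:8]1[Cl:7])=O)C.C1CCC[NH:4]1>>C1CCC[NH+:4]1[c:8]1c(C)c([nH]c(n1COCCO)=O)=O.[Cl-:7]` mean, and which numbers can be quoted for it?

C8-N4 forms and C8-Cl7 breaks. The substrate has a six-membered ring. C8 is a member of that ring, bonded to the ring nitrogen that carries the side chain and to the ring carbon that carries the methyl group. N4 belongs to the ring of the pyrrolidine and bears one hydrogen. Both reactants are neutral. In the product N4 bears a positive formal charge and keeps that hydrogen, and chlorine stands as chloride. The change drawn is an attack of a neutral amine at a heteroaryl carbon that carries chlorine.

How high is the saddle point of this step? Which kind of energy gives that height, and from which zero is it counted?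

Here, gas-phase electronic energy is meant, measured from the separate molecules, where nothing else is named. A neural network potential named OrbMol v2 supplied both energies and geometries. The calculation gives the step a 12.0 kcal/mol barrier, in electronic energy, above the separate molecules. The path started from a single initial conformer.

The next kind of energy is free energy, with the low modes treated after Grimme. In this treatment each vibration has an entropy between that of a harmonic oscillator and that of a free rotor, and the softer the vibration, the closer to the rotor; zero-point energy and enthalpy stay harmonic. Computed this way, the saddle point shows a 27.8 kcal/mol barrier, in free energy (298 K, 1 atm, low modes treated after Grimme), above the separate molecules. Free energy in place of electronic energy lifts the barrier counted from the isolated molecules by 15.8 kcal/mol.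

From where is the barrier counted? Two zeros are on offer: the separated molecules, and the minimum in which the two partners lie bound to each other. The electronic barrier is 8.9 kcal/mol higher from the partners' complex than from the separate molecules. The step then shows a 20.9 kcal/mol barrier, in electronic energy, above the partners' complex. For free energy the calculation shows a 23.1 kcal/mol barrier, in free energy, above the two partners' complex.

Where does the step lead? This reaction has a reaction energy of -3.2 kcal/mol, in electronic energy, between the two end minima, the products staying together as an ion pair (from the complex, not from the isolated molecules). The potential aims to copy ωB97M-V with def2-TZVPD. The energy of the saddle point was lowered by three tenths of a kcal/mol, to agree with DFT on related steps. A hydrogen bond that is not drawn joins a hydrogen on nitrogen of the pyrrolidine to a bridging oxygen of the substrate at the transition state.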